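`C/[C:6](=[CH:8]/O)[NH:2]O.[NH:1]=[CH2:3]`

Student: When this enol-type hydroxylamine meets the parent imine, what must happen, and how hard is it?

Begin with the bonds. Two bonds are made and one is lost: C8-C3 forms between the two molecules, N1-H2 forms on the imine nitrogen, and N2-H2 breaks on the hydroxyamino nitrogen. Around these, the drawn structures shift their multiple bonds. C8-C6 drops to a single bond, C6-N2 rises to a double bond, and C3-N1 drops to a single bond. The reactants are `C/C(=C/O)NO` and `C=N`, and the product is `C/C(=N\O)C(O)CN`; with labels the whole change reads `C/[C:6](=[CH:8]/O)[NH:2]O.[NH:1]=[CH2:3]>>C/[C:6]([CH:8](O)[CH2:3][NH2:1])=[N:2]\O`. Follow the reacting atoms round, C8, C6, N2, H2, N1, C3, and you count a ring of six atoms at the transition state.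

Now suppose you had only these drawings. A forecaster in that position read the step as an ene-like addition with a polar character. It reasoned that the hydroxyl group on the attacking carbon and the hydroxyamino group next to it should make that carbon a very good nucleophile (a mistake in the case of the hydroxyl, which as a π donor pushes electron density toward the other alkene carbon), and expected the carbon-carbon contact to be already short at the saddle point. The hydrogen, it reasoned, should still sit closer to the nitrogen it leaves than to the one it goes to, since the imine nitrogen was expected to become basic enough only once the new carbon-carbon bond had pushed negative charge onto it. The distance from the hydrogen to its new nitrogen was accordingly expected to be long. For the barrier, the forecaster reasoned that a plain ene reaction would cost a great deal, that the activated partner and a good driving force toward the oxime product should bring this down, and it settled on a value it held typical for additions of this kind. Weighing the carbon-carbon contact against the hydrogen transfer, it expected a central transition state.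

What does the calculation give? All that comes next is at B3LYP-D3(BJ)/def2-SVP, gas phase. The saddle point has C8-C3 at 2.37 Å and N1-H2 at 1.29 Å and N2-H2 at 1.30 Å at the transition state. On the two bonds to hydrogen, N1-H2 at the transition state, 1.29 Å, and N2-H2, 1.30 Å, are about the same. The bond orders put the same question in another currency: the Wiberg bond order (IAO basis) of N1-H2 at the transition state, 0.46, is larger than that of C8-C3, 0.26. Expressed as progress, C8-C3 has come 27% of the way from its reactant to its product Wiberg bond order at the transition state, while N1-H2 has come 46% of the way from its reactant to its product Wiberg bond order. The vibration that carries the system over the top is a single imaginary frequency of 1358i cm-1, and in it N2-H2 makes up 51% of the motion in the imaginary mode, N1-H2 makes up 48% of the motion in the imaginary mode and C8-C3 makes up 0% of the motion in the imaginary mode. As for the form of the path, the path runs in one stage.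

Then the energies. This level of theory gives a barrier of 15.2 kcal/mol in electronic energy above the complex of the two partners. Across the whole step it gives a reaction energy of -29.6 kcal/mol in electronic energy.

Now we can go through the guesses one at a time. On the carbon-carbon contact: the blind forecast of 2.05 Å for C8-C3 at the transition state came out 0.32 Å too short. On the hydrogen and its new nitrogen: the forecast of 1.45 Å for N1-H2 came out 0.16 Å too long. On the place of the saddle point along the path: the blind forecast that the transition state would be central holds: this is a central transition state. On the energy: the blind forecast of 22.0 kcal/mol for the barrier in electronic energy above the complex of the two partners came out 6.8 kcal/mol too high.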